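A: The forecaster could see the structures, the level, the medium and the list of bonds that change; it could see no number of the calculation. The step as drawn is `C[C@H:5]1[CH2:3][NH:1][C@H:2]1C#N>>C[CH:5]=[CH2:3].[H]/[N:1]=[CH:2]\C#N`.

B: What can be read off that drawing?

A: The ring has four atoms, in the sequence N1, C2, C5, C3. C2 carries the cyano group and C5 carries the methyl group. C5-C2 and C3-N1 break, C5-C3 rises to a double bond, and N1-C2 rises to a double bond. Propene and an imine bearing the cyano group leave as two fragments.

B: What did the forecaster make of the two breaking bonds?

A: The forecaster reasoned that stretching C5-C2 would place radical or charge character on C2 and on C5. The cyano group and the nitrogen lone pair should stabilise that character on C2. The methyl group should help on C5. The forecaster judged that stretching C3-N1 would offer no comparable help. So C5-C2 should be stretched close to a broken contact at the transition state, and C3-N1 should remain elongated but partly bonded.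

B: And the energy?

A: The forecaster argued that a concerted splitting of this ring would be electronically disfavoured. It reasoned that the barrier would reflect the cost of breaking two strong sigma bonds in that way. It expected the cyano group to offset part of that cost.

B: What shape of transition state came from all this?

A: The forecaster concluded that one bond largely gone and the other partly gone would put the transition state midway between ring and fragments. It called that central.

B: Then to the calculation. Where do the energies stand?

A: Unless something else is named, an energy here is an electronic energy at M06-2X/def2-TZVP on geometries from B3LYP-D3(BJ)/def2-SVP in the gas phase, and a barrier is counted from the minimum at the reactant end of the path. For the two ends, the calculation arrives at a reaction energy in electronic energy between the minima at the two ends of the path at M06-2X/def2-TZVP//B3LYP-D3(BJ)/def2-SVP in the gas phase that comes to 16.1 kcal/mol. The climb comes out as a barrier in electronic energy above the minimum at the reactant end of the path at M06-2X/def2-TZVP//B3LYP-D3(BJ)/def2-SVP in the gas phase that comes to 89.7 kcal/mol. The blind forecast of 58.0 kcal/mol for the barrier in electronic energy above the minimum at the reactant end of the path at M06-2X/def2-TZVP//B3LYP-D3(BJ)/def2-SVP in the gas phase lies 31.7 kcal/mol under the calculated value.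

B: Take the carbon-carbon bond of the ring next.

A: The optimised structures have a C5-C2 distance of 1.57 Å at the reactant end of the path and a C5-C2 distance of 2.12 Å at the transition state. The forecast of 2.30 Å for C5-C2 is 0.18 Å longer than the calculated value.

B: And the carbon-nitrogen bond?

A: Here the path runs from a C3-N1 distance of 1.48 Å at the reactant end of the path to a C3-N1 distance of 2.08 Å at the transition state. The forecast of 1.95 Å for C3-N1 is 0.13 Å shorter than the calculated value and counts as a hit.

B: What do the electrons say?

A: Bond orders are Wiberg bond orders in the IAO basis and charges are IAO charges, at B3LYP-D3(BJ)/def2-SVP. The bond order of C5-C2 at the transition state, 0.33, and that of C3-N1, 0.37, are about the same. Across the opening ring, the computed structure has a C5-C3 bond order of 1.24 at the transition state and an N1-C2 bond order of 1.35.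

B: What motion carries the system over the top?

A: The path has a single stage, and its saddle point has a single imaginary frequency of 1833i cm-1. Of the stretching of the two breaking bonds in the imaginary mode, C5-C2 makes up 49%.

B: How far along are the two breaking bonds?

A: C5-C2 stands at 65% of its change in bond order at the transition state, and C3-N1 stands at 63% of its change in bond order. On average the two breaking bonds stand at 64% of their change in bond order. C5-C2 and C3-N1 are about equally far along at the transition state, with a synchronicity of 0.98 at the transition state. The two bonds are thus more evenly broken than in the forecast, which had C5-C2 largely gone and C3-N1 only partly gone. The blind forecast that the transition state would be central does not hold: the transition state is late.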